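`[c:5]1(c(cccc1)CC)[N:1]([C:3](=[O:6])[CH2:4]Oc1onc(c1C)C(F)(F)F)[CH3:2]`

The part that moves is C3-N1, the bond from the carbonyl carbon to the nitrogen that also holds the methyl C2 and the ring carbon C5, and the ring carries an ethyl group beside C5: `[c:5]1(c(cccc1)CC)[N:1]([C:3](=[O:6])[CH2:4]Oc1onc(c1C)C(F)(F)F)[CH3:2]`

What happens here is a rotation about the bond from carbon to nitrogen in an N-aryl amide. You asked how much energy this turn costs, and the turn swaps the groups beside the carbonyl oxygen. The side of O6 is held by C5 in the form it leaves and by C2 in the form it reaches. The origin of both geometries and energies is a neural network potential, OrbMol v2.

Working from the drawing alone, the forecaster reasoned that the ethyl group forced the ring nearly perpendicular to the amide plane, leaving its pi face pointed at whatever lay beside it. With C5 on the side of O6, as at the start, that pi cloud faced the oxygen lone pairs and repelled them, whereas the small methyl C2 beside O6 and the ring resting against C4 avoided this, and the forecaster judged the end the more stable form, with the ether oxygen and the ring's bulk too minor to reverse the order. The barrier, the forecaster thought, came from breaking the overlap of the nitrogen lone pair with the carbonyl. That overlap already seemed weakened by leakage into the ring and by crowding of the planar form, though the aryloxy group on C4 strengthened it slightly. With nothing around the molecule to stabilise the polar planar form, and with the climb beginning from the less stable isomer, the forecaster settled on a moderate figure. At the saddle it pictured C3-N1 losing its partial double bond character and stretching, with the nitrogen pyramidalised.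

The potential mimics ωB97M-V with def2-TZVPD. Take the energies first. The scale is gas-phase electronic energy, from the starting form. The calculation located a saddle point 14.0 kcal/mol above the start. One initial conformer stands behind the barrier. For the barrier the guess came to 15.0 kcal/mol, 1.0 kcal/mol too high. The step ends 3.0 kcal/mol below its start. The guess for end minus start, -2.0 kcal/mol, turned out 1.0 kcal/mol too high. The reached form then faces a barrier of 17.0 kcal/mol for the way back.

Now follow the atoms. The torsion O6-C3-N1-C2 goes from about 175° through 68° at the transition state to about 0°. The dihedral angle O6-C3-N1-C5 is about 0° in the form it leaves, -57° at the saddle and about -170° in the form it reaches. At the saddle point C5 and C2 straddle the carbonyl plane and lean toward O6. At the transition state C3-N1 comes to 1.43 Å; it is 1.36 Å in the form it leaves and 1.36 Å in the form it reaches. On the axis at the transition state the forecaster gave 1.44 Å, which is 0.01 Å too long. The sum of the three bond angles at N1 reads about 335° in the transition state, against 360° in the form it leaves and 359° in the form it reaches. C3-O6 stands at 1.20 Å in the transition structure, against 1.21 Å in the form it leaves and 1.22 Å in the form it reaches. C3-C4 is 1.53 Å in the form it leaves, 1.52 Å at the saddle point and 1.53 Å in the form it reaches. The group joined through C5-N1 turns as well, and a turn about C3-C4 comes with the motion. Only one of the two paths over the top was followed.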